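Two new bonds have to be made in `c1ccc([C:5]#[N+:6][S-:3])cc1.CCO[C:8](C)=[CH2:9]>>CCO[C@@:8]1(C)[C:5](c2ccccc2)=[N:6][S:3][CH2:9]1`: C5-C8 and S3-C9. No atom leaves either partner: every atom drawn on the left turns up on the right.

On the left stands `[S-:3][N+:6]#[C:5]c1ccccc1`, a chain of three atoms: C5, N6 and S3. C5 carries the phenyl ring, N6 bears the formal plus charge and S3 the formal minus charge, and C5-N6 is drawn as a triple bond. The partner is `[CH2:9]=[C:8](C)OCC`. Its C8 carries the ethoxy group and a methyl group, and its C9 is a bare methylene end, joined to C8 by a double bond. The two ends of the chain have to meet the two alkene carbons: C5 goes to C8, and S3 goes to C9.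

The product `CCO[C@:8]1(C)[CH2:9][S:3][N:6]=[C:5]1c1ccccc1` holds a five-membered ring of three carbons, one nitrogen and one sulfur. C5-N6 is drawn there as a double bond, and C8-C9 drops to a single bond. C8 is now a ring carbon holding both the ethoxy and the methyl group, and C5 keeps the phenyl ring. S3 ends up bonded to N6 and C9, and N6 to C5 and S3, so the sulfur and the nitrogen sit next to each other in the ring.

As drawn, from left to right, this step is a 1,3-dipolar cycloaddition of a nitrile sulfide to an alkene.

Two conventions come in now, for reading the path. Energies are given in electronic energy at B3LYP-D3(BJ)/def2-SVP in the gas phase and a barrier is counted from the complex of the two partners, unless something else is named. Also, by bond order is meant the Wiberg bond order in the IAO basis.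

Start with the two pairs of atoms that have to join, C5 with C8 and S3 with C9. At 1% of the stretch of the path in which the bonds change, the electronic energy at B3LYP-D3(BJ)/def2-SVP in the gas phase is 10.3 kcal/mol above the complex of the two partners, with C5-C8 at 2.65 Å (bond order 0.05), S3-C9 at 2.88 Å (0.06).

Where does the transition state lie? The transition state comes at 38% of the stretch of the path in which the bonds change.

How far have the bond changes come at that spot? Judged by how far the bond changes have come at the transition state, 33% on average (under 40% early, over 60% late), the transition state is early; the per cent of the stretch says where it lies on the way, which is another measure.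

How high is it? The calculation gives a barrier of 19.0 kcal/mol in electronic energy above the complex of the two partners at B3LYP-D3(BJ)/def2-SVP in the gas phase. Beside it stands a barrier of 22.1 kcal/mol in electronic energy above the complex of the two partners at ωB97M-V/def2-TZVP//B3LYP-D3(BJ)/def2-SVP in the gas phase. The path runs in one stage.

Now back to C5 and C8, and to S3 and C9. At 48% of the stretch of the path in which the bonds change, the electronic energy at B3LYP-D3(BJ)/def2-SVP in the gas phase is 17.8 kcal/mol above the complex of the two partners, with C5-C8 at 2.12 Å (bond order 0.45), S3-C9 at 2.53 Å (0.46). At 48% of that stretch the path is not yet at its end: the energy there lies 45.0 kcal/mol above the minimum at the product end of the path. The step comes with a -27.2 kcal/mol reaction energy in electronic energy between the minima at the two ends of the path at B3LYP-D3(BJ)/def2-SVP in the gas phase. With the geometries unchanged, a better level, ωB97M-V/def2-TZVP, gives this step a reaction energy of -37.3 kcal/mol.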